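Groups on the reacting atoms, as `C[O:4][C:7][O:5]C.COC[C:1](C(=O)OC)=[CH2:3]>>COC[C@@:1]1(C(=O)OC)[C@:7]([O:4]C)([O:5]C)[CH2:3]1` draws them: two methoxy groups sit on C7, through O4 and O5; an ester group and a methoxymethyl group sit on C1; C3 is a plain methylene end. As drawn, from left to right, this step is an addition of a singlet carbene to an alkene (cyclopropanation). The left side has two separate molecules. One is the carbene `C[O:4][C:7][O:5]C`, with C7 as its carbene carbon. The other is the alkene `[CH2:3]=[C:1](COC)C(=O)OC`, whose double bond C3-C1 joins that methylene end to the carbon with the two substituents. The right side has one molecule, `COC[C@]1(C(=O)OC)CC1(OC)OC`, a cyclopropane. It holds every atom of both starting molecules: five non-hydrogen atoms from the carbene and nine from the alkene make fourteen, and nothing leaves. New on the product side are C7-C3 and C7-C1, both single bonds, with C7 as the atom they share. C3-C1 drops to a single bond and stands in the ring; no bond in the drawing breaks. C7 has two neighbours on the left and four on the right, while C1 and C3 each gain one. No atom on either side carries a formal charge. C1 is drawn as a stereocentre in the product. The class is one in which two molecules become one; for both reaction energies the reactant side's energy is taken off the product side's: a difference between the separate, relaxed molecules of the two sides; the geometries, the harmonic frequencies and the energies all come from one level, B3LYP-D3(BJ)/def2-SVP in the gas phase; each species counts as an ideal gas at 1 atm, 298.15 K. This step's reaction energy: -41.3 kcal/mol in electronic energy, -24.1 kcal/mol in free energy; the correction is +17.2 kcal/mol. By itself the entropy term is +14.5 kcal/mol: of two molecules' translation and rotation only one molecule's is left in the product; the remaining +2.7 kcal/mol of the correction comes from zero-point energy and thermal enthalpy. Over 22,021 computed steps of every class in which two molecules become one (up to 28 non-hydrogen atoms), the median correction is +18.1 kcal/mol, four in five from +16.1 kcal/mol to +19.7 kcal/mol; for a step whose class is not counted, that gives: electronic reaction energy plus 18.1 kcal/mol, margin 2.0 kcal/mol. That margin comes from the classes counted, most of them cycloadditions, and does not hold for every class: many steps that join two molecules add only about 15 kcal/mol. Set apart as this class, 134 counted steps show a median correction of +16.7 kcal/mol, with +16.1 kcal/mol to +17.2 kcal/mol for four in five; this step lies at the upper end of that range. The finer rule puts the reaction energy in free energy of a further step of the class at its electronic reaction energy plus 16.7 kcal/mol, margin 0.6 kcal/mol (how far that range reaches from its median); such a margin covers the correction alone and says nothing of how accurate either reaction energy is. For this step the coarser estimate is -23.2 kcal/mol, the computed value -24.1 kcal/mol: 0.9 kcal/mol away, inside the coarser rule's margin of 2.0 kcal/mol. With the class's median instead, -41.3 kcal/mol plus 16.7 kcal/mol makes -24.6 kcal/mol, 0.5 kcal/mol away from the computed -24.1 kcal/mol, inside the class's margin of 0.6 kcal/mol; the nearer estimate is the class's.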